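What happens in the step `[H]/N=[C:6](/C)[CH2:3][NH:1][NH2:8]>>[H]/[N:8]=[NH+:1]/[CH2-:3].[H]/N=[CH:6]/C`, and how far is the barrier of such a step corrected?

The bonds change in a ring of five atoms at the saddle point: C6, C3, N1, N8 and H8. What changes in this step is this: a carbon-hydrogen bond forms, a carbon-carbon bond breaks, a hydrogen-nitrogen bond breaks and a nitrogen-nitrogen single bond becomes a double bond; the class of this step holds steps that start from one molecule, taken from a public data set and computed anew, that share one pattern of such changes with it. The sorting looks at the changing bonds and at which of them share an atom, at nothing beyond in the molecule; the members hold up to 10 non-hydrogen atoms.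

Let us take the drawing atom by atom. The reactant `[H]/N=[C:6](/C)[CH2:3][NH:1][NH2:8]` is a single open chain. C6 belongs to a carbon-nitrogen double bond, and the nitrogen of that double bond carries one hydrogen. C6 also carries a methyl group. A single bond joins C6 to C3, a methylene carbon. A single bond joins C3 to N1, which carries one hydrogen. A single bond joins N1 to N8 at the end of the chain, and N8 carries two hydrogens, of which H8 is one.

In the step, C3-C6 breaks and the chain comes apart into two molecules. N8-H8 breaks and C6-H8 forms. N1-N8 rises to a double bond. In the product `[H]/[N:8]=[NH+:1]/[CH2-:3]`, N8 now bears one hydrogen, N1 carries a formal positive charge, and C3, a methylene end, carries a formal negative charge. In the product `[H]/N=[CH:6]/C`, C6 bears the former H8 where C3 stood.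

In this class one molecule passes through the saddle point; its barriers here are measured from the minimum at the reactant end of the path, at B3LYP-D3(BJ)/def2-SVP, on that level's own geometries and harmonic frequencies, the gas ideal at 1 atm, 298.15 K. To the electronic barrier are added the changes in zero-point energy and thermal enthalpy and the entropy term, which is minus the temperature times the change in entropy. This step has an electronic barrier of 62.1 kcal/mol; in free energy it stands at 57.1 kcal/mol: a correction of -5.0 kcal/mol. By itself the entropy term is -0.4 kcal/mol: on one molecule's way to the saddle point, translation and nearly all rotation stay as they were. Among 51 steps of this class the correction runs from -6.5 kcal/mol to -4.6 kcal/mol in four cases of five, with -5.5 kcal/mol as its median; the step told here lies inside that range. For a further step of the class: its electronic barrier less 5.5 kcal/mol, margin 1.0 kcal/mol: enough in at least four of five counted steps. What the median correction gives here, 56.6 kcal/mol, misses the computed 57.1 kcal/mol by 0.5 kcal/mol: inside the margin. This step's electronic barrier is better taken from ωB97M-V/def2-TZVP, which on the same geometries gives 70.2 kcal/mol.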